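What can be read off the drawings before any energy is asked for? In the diene `CC(=O)O[C:8]([CH:9]=[CH2:1])=[CH2:7]` an acetoxy group sits on C8, the inner carbon bonded to the methylene end C7 and to C9, and C9 carries the other methylene end, C1. In `O=C1OC[CH:3]=[CH:4]1` the reacting pair C3 and C4 lies inside a five-membered lactone ring. C4 is bonded to the carbonyl carbon, C3 to the ring methylene next to the ring oxygen. C1-C4 forms and C7-C3 forms. C1-C9, C8-C7 and C4-C3 each drop to a single bond, while C9-C8 rises to a double bond. The result is `CC(=O)OC1=CC[C@H]2C(=O)OC[C@H]2C1`, and the transition state, a ring of six reacting atoms, has the exo shape.

How high should the climb be? The forecaster reasoned that the ester oxygen on C8 makes the diene more nucleophilic. It thought that the carbonyl leaves C3 and C4 poor in electrons. From this it expected the barrier of an activated but not strongly polarised cycloaddition. The forecaster argued that trading two pi bonds for two sigma bonds should release much energy.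

An energy means nothing until its convention is fixed: unless something else is named, an energy here is an electronic energy at ωB97M-V/def2-TZVP on geometries from B3LYP-D3(BJ)/def2-SVP in the gas phase, and a barrier is counted from the separated molecules. Under that convention the saddle point stands at a barrier of 17.8 kcal/mol in electronic energy above the separated molecules at ωB97M-V/def2-TZVP//B3LYP-D3(BJ)/def2-SVP in the gas phase. Against this value, the blind forecast of 18.0 kcal/mol for the barrier in electronic energy above the separated molecules at ωB97M-V/def2-TZVP//B3LYP-D3(BJ)/def2-SVP in the gas phase lies 0.2 kcal/mol over the calculated value and counts as a hit. What about the other end of the path? The blind forecast of -35.0 kcal/mol for the reaction energy in electronic energy between the separate, relaxed molecules of the two sides at ωB97M-V/def2-TZVP//B3LYP-D3(BJ)/def2-SVP in the gas phase lies 11.5 kcal/mol over the calculated value.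

From where else can the same saddle point be counted? The two partners form a complex, and taking it as the start gives a barrier of 24.4 kcal/mol in electronic energy above the complex of the two partners at ωB97M-V/def2-TZVP//B3LYP-D3(BJ)/def2-SVP in the gas phase. At the level of the geometry itself, counted from the complex of the two partners the barrier in electronic energy at B3LYP-D3(BJ)/def2-SVP in the gas phase is 7.8 kcal/mol higher than counted from the separated molecules. One caution: in a basis of this size each partner borrows the other's basis functions once the two are close, which lowers the complex and the transition state by a few kcal/mol against the separated molecules (basis-set superposition).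

What do other levels give for these geometries? With the saddle point and the minima on both sides kept as optimised at B3LYP-D3(BJ)/def2-SVP, the barrier in electronic energy above the separated molecules in the gas phase comes to 12.0 kcal/mol at B3LYP-D3(BJ)/def2-SVP, 17.5 kcal/mol at M06-2X/def2-TZVP, 10.7 kcal/mol at PBE0-D3(BJ)/def2-SVP, 15.9 kcal/mol at ωB97X-D/def2-SVP and 17.8 kcal/mol at ωB97M-V/def2-TZVP. Set against the geometry's own level, in electronic energy in the gas phase, the change from B3LYP-D3(BJ)/def2-SVP to M06-2X/def2-TZVP//B3LYP-D3(BJ)/def2-SVP raises the barrier, counted from the separated molecules, by 5.5 kcal/mol. For the next one, in electronic energy in the gas phase, the change from B3LYP-D3(BJ)/def2-SVP to ωB97X-D/def2-SVP//B3LYP-D3(BJ)/def2-SVP raises the barrier, counted from the separated molecules, by 3.9 kcal/mol. Finally, in electronic energy in the gas phase, the change from B3LYP-D3(BJ)/def2-SVP to PBE0-D3(BJ)/def2-SVP//B3LYP-D3(BJ)/def2-SVP lowers the barrier, counted from the separated molecules, by 1.4 kcal/mol.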